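In `C1C[C:7](=[CH2:4])[C:6]1=[CH2:2]` a four-membered ring carries two exocyclic methylene groups on neighbouring ring atoms: C2 sits on C6 and C4 sits on C7. In `Clc1ccccc1[CH:8]=[O:1]` the carbonyl carbon C8 bears one hydrogen and a benzene ring, and chlorine stands on the ring carbon next to the one attached to C8.

What happens when these two meet? The step as drawn is `C1C[C:7](=[CH2:4])[C:6]1=[CH2:2].Clc1ccccc1[CH:8]=[O:1]>>Clc1ccccc1[C@@H:8]1[CH2:2][C:6]2=[C:7](CC2)[CH2:4][O:1]1`. Two bonds form, C2-C8 and C4-O1. C6-C7 rises to a double bond, while C2-C6, C7-C4 and C8-O1 each drop to a single bond. The step drawn here, read from left to right, is a hetero-Diels-Alder reaction of a diene with a heterodienophile.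

How high should the climb be? The forecaster reasoned that the ring kept the diene in its reactive arrangement with both methylene ends poised, and that this should lower the barrier. The forecaster argued that the aldehyde had no acid to activate it and that its carbon-oxygen double bond was strong, so the barrier should stand above that of an all-carbon case.

And how far downhill should the step run? The forecaster expected two new sigma bonds in exchange for three pi bonds to release energy. The strong carbonyl pi bond should trim that gain below an all-carbon case. The forecaster argued that the aldehyde would lose its conjugation with the aryl ring, and that the double bond inside the four-membered ring would add a further penalty.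

Now for the height itself. One convention applies from here on: unless something else is named, an energy here is an electronic energy at ωB97M-V/def2-TZVP on geometries from B3LYP-D3(BJ)/def2-SVP in the gas phase and a barrier is counted from the separated molecules. The calculation arrives at a barrier of 22.0 kcal/mol in electronic energy above the separated molecules at ωB97M-V/def2-TZVP//B3LYP-D3(BJ)/def2-SVP in the gas phase. The blind forecast of 28.0 kcal/mol for the barrier in electronic energy above the separated molecules at ωB97M-V/def2-TZVP//B3LYP-D3(BJ)/def2-SVP in the gas phase came out 6.0 kcal/mol too high.

Does that height depend on the method? Across the methods, keeping the structures of the saddle point and of the minima on both sides as B3LYP-D3(BJ)/def2-SVP gave them, the barrier in electronic energy above the separated molecules in the gas phase is 16.9 kcal/mol at B3LYP-D3(BJ)/def2-SVP, 18.2 kcal/mol at M06-2X/6-31G(d), 21.6 kcal/mol at M06-2X/def2-TZVP, 21.5 kcal/mol at ωB97X-D/6-311+G(d,p) and 22.0 kcal/mol at ωB97M-V/def2-TZVP. Each can be set against the method that made the geometries. From B3LYP-D3(BJ)/def2-SVP to M06-2X/6-31G(d)//B3LYP-D3(BJ)/def2-SVP the barrier, counted from the separated molecules, rises by 1.3 kcal/mol; both barriers are in electronic energy in the gas phase. Next, from B3LYP-D3(BJ)/def2-SVP to M06-2X/def2-TZVP//B3LYP-D3(BJ)/def2-SVP the barrier, counted from the separated molecules, rises by 4.7 kcal/mol; both barriers are in electronic energy in the gas phase. Then, from B3LYP-D3(BJ)/def2-SVP to ωB97X-D/6-311+G(d,p)//B3LYP-D3(BJ)/def2-SVP the barrier, counted from the separated molecules, rises by 4.6 kcal/mol; both barriers are in electronic energy in the gas phase.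

Where does the step lead? The path ends with a reaction energy that comes to -5.7 kcal/mol in electronic energy between the minima at the two ends of the path at B3LYP-D3(BJ)/def2-SVP in the gas phase. The step also shows a reaction energy that comes to -10.3 kcal/mol in electronic energy between the minima at the two ends of the path at ωB97M-V/def2-TZVP//B3LYP-D3(BJ)/def2-SVP in the gas phase. The two sides have a reaction energy that comes to -22.7 kcal/mol in electronic energy between the separate, relaxed molecules of the two sides at ωB97M-V/def2-TZVP//B3LYP-D3(BJ)/def2-SVP in the gas phase. The blind forecast of -19.0 kcal/mol for the reaction energy in electronic energy between the separate, relaxed molecules of the two sides at ωB97M-V/def2-TZVP//B3LYP-D3(BJ)/def2-SVP in the gas phase came out 3.7 kcal/mol too high.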